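`Clc1ccc([CH:4]=[N+:1]=[N-:3])cc1.C[C:5]1=[CH:8]C1`

The bonds to be made are C4-C5 and N3-C8, and you can read both off the reaction: `Clc1ccc([CH:4]=[N+:1]=[N-:3])cc1.C[C:5]1=[CH:8]C1>>C[C@:5]12C[C@H:8]1[N:3]=[N:1][C@@H:4]2c1ccc(Cl)cc1`. And what has to be broken? As drawn, no bond breaks outright. C4-N1 drops to a single bond. C5-C8 drops to a single bond. N3-N1 is drawn as a double bond on both sides.

Now take the two molecules in turn. What do you see on the left? A diazo compound: C4 carries a hydrogen and a benzene ring, and that ring has a chlorine opposite its point of attachment. C4 is double-bonded to N1, and N1 is double-bonded to N3. The formal plus charge stands on N1 and the formal minus charge on N3. The other molecule is a cyclopropene, a three-membered ring in which C5 and C8 share the double bond and a methylene carbon is the third member. C5 bears a methyl group, and C8 bears a hydrogen.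

Which end of the diazo unit meets which end of that double bond? The product tells you. C4 is bonded to C5, the carbon with the methyl group, and N3 is bonded to C8, the carbon with the hydrogen. Walk round the new ring in the product: C4, C5, C8, N3, N1 and back to C4. That makes five members. The three-membered ring is still there with its methylene carbon, and it shares the edge C5-C8 with the five-membered ring. N1 and N3 carry no formal charge in the product as drawn. C4, C5 and C8 are drawn as three stereocentres.

And the step itself? At the saddle point the reacting atoms form a ring of five atoms: C4, C5, C8, N3 and N1.

No structure was relaxed in a solvent: each number there rests on single points at the gas-phase geometries and is set against the gas phase; energies are electronic, at B3LYP-D3(BJ)/def2-SVP, the barrier counted from the complex of the two partners; 0.5 kcal/mol or less counts as about the same. For this step the calculation gives a barrier of 14.4 kcal/mol in the gas phase. With the conductor-like model, acetonitrile raises the barrier by 0.2 kcal/mol; toluene raises it by 0.2 kcal/mol: both count as about the same as in the gas phase. With SMD, acetonitrile raises the barrier by 0.1 kcal/mol; toluene leaves it unchanged to the tenth of a kcal/mol: both count as about the same as in the gas phase. The conductor-like model and SMD lie within 0.5 kcal/mol of each other in the barrier, for each solvent. The charges are IAO charges. The labelled atoms are the diazo carbon C4, the nitrogens N1 and N3, and the cyclopropene carbons C5 and C8; at them C4-C5 forms, N3-C8 forms, C4-N1 drops to a single bond and C5-C8 drops to a single bond. The labelled atoms bear 0.23 e less charge, whatever its sign, at the transition state than at the reactant end of the path. Of every 100 steps computed alike whose labelled atoms bear over 0.10 e less charge, signs aside, at the transition state, acetonitrile in the conductor-like model lowers the barrier in 31, leaves it about the same in 36 and raises it in 33: this step is one of the 36 with about the same barrier; in SMD acetonitrile leaves this step's barrier about the same.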